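What is the barrier of the step `C[CH:7]=[C:6]=O.FC(F)[CH:1]=[O:9]>>C[C@@H:7]1[C:6](=O)[O:9][C@@H:1]1C(F)F`, and what does that phrase mean for one saddle point?

C7-C1 forms and C6-O9 forms, while C7-C6 drops to a single bond and C1-O9 drops to a single bond. In the ketene, C7 carries the methyl group and is doubly bonded to C6, which carries the oxygen of the ketene. In the aldehyde, C1 carries the difluoromethyl group and a hydrogen and is doubly bonded to O9. In the product, C6 holds that ketene oxygen as a carbonyl group and is singly bonded to O9. The product contains a four-membered ring.

As drawn, from left to right, this step is a [2+2] cycloaddition of a ketene with a carbonyl compound to a beta-lactone.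

Two questions stay open. In which kind of energy is the height of the saddle point given, and from which starting point is it counted? Unless something else is named, an energy here is an electronic energy at ωB97M-V/def2-TZVP on geometries from B3LYP-D3(BJ)/def2-SVP in the gas phase, and a barrier is counted from the separated molecules. On this convention, the calculation assigns the step a barrier of 20.6 kcal/mol in electronic energy above the separated molecules at ωB97M-V/def2-TZVP//B3LYP-D3(BJ)/def2-SVP in the gas phase.

The bare electronic energy is only the beginning of the series. Zero-point energy is the next term to enter. The step then has a barrier of 22.1 kcal/mol in electronic energy with zero-point energy above the separated molecules at ωB97M-V/def2-TZVP//B3LYP-D3(BJ)/def2-SVP in the gas phase. The next kind of energy is enthalpy. Here the step has a barrier of 21.4 kcal/mol in enthalpy above the separated molecules at ωB97M-V/def2-TZVP//B3LYP-D3(BJ)/def2-SVP in the gas phase.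

The activation quantity that enters the rate constant in transition-state theory is the difference between the transition state and the reactants at a stated temperature and standard state. The harmonic treatment gives a barrier of 34.7 kcal/mol in free energy (harmonic, 1 atm) above the separated molecules at ωB97M-V/def2-TZVP//B3LYP-D3(BJ)/def2-SVP in the gas phase. The treatment of the low modes is the next choice. That treatment gives a barrier of 35.1 kcal/mol in free energy (low modes after Grimme, 1 atm) above the separated molecules at ωB97M-V/def2-TZVP//B3LYP-D3(BJ)/def2-SVP in the gas phase.

The standard state is the next term to change. The harmonic count becomes a barrier of 32.8 kcal/mol in free energy (harmonic, 1 M) above the separated molecules at ωB97M-V/def2-TZVP//B3LYP-D3(BJ)/def2-SVP in the gas phase. The count with the treated low modes becomes a barrier of 33.2 kcal/mol in free energy (low modes after Grimme, 1 M) above the separated molecules at ωB97M-V/def2-TZVP//B3LYP-D3(BJ)/def2-SVP in the gas phase.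

Every height so far starts from the two molecules at infinite separation. The path itself offers a second starting point. From the complex, the step faces a barrier of 24.2 kcal/mol in electronic energy above the complex of the two partners at ωB97M-V/def2-TZVP//B3LYP-D3(BJ)/def2-SVP in the gas phase. The free-energy count from that minimum comes to a barrier of 26.9 kcal/mol in free energy (low modes after Grimme, 1 M) above the complex of the two partners at ωB97M-V/def2-TZVP//B3LYP-D3(BJ)/def2-SVP in the gas phase. How far apart do the two starting points lie? Counted from the complex of the two partners the barrier in electronic energy at B3LYP-D3(BJ)/def2-SVP in the gas phase is 5.7 kcal/mol higher than counted from the separated molecules. Keep basis-set superposition in mind: with a double-zeta basis, partners that sit close use each other's basis functions, so the complex and the saddle point both come out a few kcal/mol too low relative to the separated molecules.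

Where does the step lead? It leads to the beta-lactone.

The step has a reaction energy in electronic energy between the minima at the two ends of the path at ωB97M-V/def2-TZVP//B3LYP-D3(BJ)/def2-SVP in the gas phase that comes to -34.8 kcal/mol.

The path shows a reaction energy in electronic energy between the minima at the two ends of the path at B3LYP-D3(BJ)/def2-SVP in the gas phase that comes to -32.7 kcal/mol.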